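Start with the groups at the reacting atoms, and read them off the drawn reaction, `O=[C:5]([CH:9]=[N+:2]=[N-:8])[CH2:4]CF>>[N:8]#[N:2].O=[C:5]=[CH:9][CH2:4]CF`. The step drawn here, read from left to right, is a Wolff rearrangement. What do you find to the left of the arrow? You have one open-chain molecule, `[N-:8]=[N+:2]=[CH:9][C:5](=O)[CH2:4]CF`, and its carbonyl group is the place to begin. C5 is the carbonyl carbon: it carries the oxygen and has two carbon neighbours, C9 and C4. What sits on C9? One hydrogen and the diazo group, with N2 as the inner nitrogen, formally positive, and N8 as the terminal nitrogen, formally negative. And on C4? C4 is a methylene group with two hydrogens, and its remaining neighbour is a second methylene group, which carries the fluorine. That second methylene carbon bears no label, and none of its bonds is among those that change.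

Now, which bonds do change? One bond forms and two break. C4-C5 breaks and C4-C9 forms, and in this way the fluorine-bearing chain passes from the carbonyl carbon to the carbon that held the diazo group. C9-N2 breaks in the same step, and the two nitrogens leave as a unit. Two further bonds stay in place and change their order: C5-C9 rises to a double bond, and N2-N8 rises to a triple bond. What is new on the right? You have dinitrogen, `N#N`, and the ketene `O=[C:5]=[CH:9][CH2:4]CF`, in which C5 bears the oxygen and a double bond to C9, and C9 bears one hydrogen and the chain through C4.

Geometries from B3LYP-D3(BJ)/def2-SVP; on them electronic energies in the gas phase, barriers from the reactant at its lowest located minimum. At B3LYP/def2-SVP this step's barrier is 44.3 kcal/mol, at B3LYP-D3(BJ)/def2-SVP 44.6 kcal/mol: a move by +0.3 kcal/mol. The 101 steps of its class computed alike show 0.0 kcal/mol in the median for that change, eight of ten between -0.7 kcal/mol and +0.8 kcal/mol: this step lies inside that span. The class's median move, 0.0 kcal/mol, is small: what counts on a next step of this class computed alike is the allowance: the barrier at B3LYP/def2-SVP with the median added came within 0.8 kcal/mol of the barrier at B3LYP-D3(BJ)/def2-SVP in eight of ten or more of these steps. This step's own sum, 44.3 kcal/mol, misses its barrier at B3LYP-D3(BJ)/def2-SVP by 0.3 kcal/mol: within the allowance; with nothing added the two barriers lie 0.3 kcal/mol apart; this step is itself among the 101 steps counted. With the geometries unchanged, a better level, ωB97M-V/def2-TZVP, gives this step a barrier of 33.2 kcal/mol.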